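`C[Si:5](C)(C)[CH2:3][C:6](C1OCCO1)=[O:7]`

Let us begin with what the board gives us. C3 is a methylene carbon that carries the trimethylsilyl group through Si5, and it stands next to the carbonyl carbon C6. C6 holds the oxygen O7 and an acetal ring. That ring has five atoms, two of them oxygen. We write the step out in full: `C[Si:5](C)(C)[CH2:3][C:6](C1OCCO1)=[O:7]>>C[Si:5](C)(C)[O:7][C:6](C1OCCO1)=[CH2:3]`.

As drawn, from left to right, this step is a 1,3-shift of a silyl group from carbon to oxygen.

The Si5-O7 bond forms and the Si5-C3 bond breaks. C3-C6 rises to a double bond and C6-O7 drops to a single bond.

From the structures one would expect a silicon-carbon bond to be traded for a stronger silicon-oxygen bond. One would also expect a carbonyl pi bond to be traded for a carbon-carbon pi bond. The forecaster reasoned that the gain at silicon would outweigh the carbonyl loss. The forecaster concluded that the step should be clearly downhill. For the climb, the forecaster pictured a cyclic transition state with silicon expanding its coordination. It reasoned that negative charge developing on oxygen should help the migration. The forecaster thought that carbanion character on C3 would be stabilised by the carbonyl and by silicon.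

So how high is the climb? Barriers are counted from the reactant at its lowest located minimum; unless something else is named they are given in electronic energy, in the gas phase, at ωB97M-V/def2-TZVP//B3LYP-D3(BJ)/def2-SVP. The calculation gives a barrier in electronic energy above the reactant at its lowest located minimum at ωB97M-V/def2-TZVP//B3LYP-D3(BJ)/def2-SVP in the gas phase that comes to 33.0 kcal/mol.

The blind forecast of 28.0 kcal/mol for the barrier in electronic energy above the reactant at its lowest located minimum at ωB97M-V/def2-TZVP//B3LYP-D3(BJ)/def2-SVP in the gas phase lies 5.0 kcal/mol under the calculated value.

Now we walk through the kinds of energy. Zero-point energy is the vibrational energy that a molecule keeps even in its lowest vibrational state. With that term in place we have a barrier in electronic energy with zero-point energy above the reactant at its lowest located minimum at ωB97M-V/def2-TZVP//B3LYP-D3(BJ)/def2-SVP in the gas phase that comes to 31.7 kcal/mol. Next comes a barrier in enthalpy above the reactant at its lowest located minimum at ωB97M-V/def2-TZVP//B3LYP-D3(BJ)/def2-SVP in the gas phase that comes to 31.4 kcal/mol. Then we reach a barrier in free energy (harmonic, 1 atm) above the reactant at its lowest located minimum at ωB97M-V/def2-TZVP//B3LYP-D3(BJ)/def2-SVP in the gas phase that comes to 31.9 kcal/mol. Treating the low modes gives a barrier in free energy (low modes after Grimme, 1 atm) above the reactant at its lowest located minimum at ωB97M-V/def2-TZVP//B3LYP-D3(BJ)/def2-SVP in the gas phase that comes to 32.1 kcal/mol. The standard state is the remaining choice, and here we write a barrier in free energy (harmonic, 1 M) above the reactant at its lowest located minimum at ωB97M-V/def2-TZVP//B3LYP-D3(BJ)/def2-SVP in the gas phase that comes to 31.9 kcal/mol. Its partner with the low modes treated is a barrier in free energy (low modes after Grimme, 1 M) above the reactant at its lowest located minimum at ωB97M-V/def2-TZVP//B3LYP-D3(BJ)/def2-SVP in the gas phase that comes to 32.1 kcal/mol.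

Let us now keep the geometries and vary the method. The barrier in electronic energy above the reactant at its lowest located minimum in the gas phase, always with the saddle point and the minima on both sides as optimised at B3LYP-D3(BJ)/def2-SVP, comes to 37.2 kcal/mol at B3LYP-D3(BJ)/def2-SVP, 35.3 kcal/mol at B3LYP-D3(BJ)/def2-TZVP, 37.4 kcal/mol at M06-2X/6-311+G(d,p), 38.6 kcal/mol at ωB97X-D/def2-SVP and 33.0 kcal/mol at ωB97M-V/def2-TZVP. We can also read each one against the level that made the geometries. First, in electronic energy in the gas phase, the change from B3LYP-D3(BJ)/def2-SVP to B3LYP-D3(BJ)/def2-TZVP//B3LYP-D3(BJ)/def2-SVP lowers the barrier, counted from the reactant at its lowest located minimum, by 1.9 kcal/mol. Then, in electronic energy in the gas phase, the change from B3LYP-D3(BJ)/def2-SVP to M06-2X/6-311+G(d,p)//B3LYP-D3(BJ)/def2-SVP moves the barrier, counted from the reactant at its lowest located minimum, by 0.2 kcal/mol, which counts as about the same. Last, in electronic energy in the gas phase, the change from B3LYP-D3(BJ)/def2-SVP to ωB97X-D/def2-SVP//B3LYP-D3(BJ)/def2-SVP raises the barrier, counted from the reactant at its lowest located minimum, by 1.4 kcal/mol.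

Solvent comes at the end, with two continuum models for each of two solvents. Going from the gas phase to a conductor-like polarizable continuum model of toluene at B3LYP-D3(BJ)/def2-SVP, in electronic energy, moves the barrier, counted from the reactant at its lowest located minimum, by 0.1 kcal/mol, which counts as about the same. Its companion is this: going from the gas phase to the SMD (solvation model based on density) continuum model of toluene at B3LYP-D3(BJ)/def2-SVP, in electronic energy, moves the barrier, counted from the reactant at its lowest located minimum, by 0.1 kcal/mol, which counts as about the same. For the polar medium, going from the gas phase to a conductor-like polarizable continuum model of acetonitrile at B3LYP-D3(BJ)/def2-SVP, in electronic energy, moves the barrier, counted from the reactant at its lowest located minimum, by 0.3 kcal/mol, which counts as about the same. Finally, going from the gas phase to the SMD (solvation model based on density) continuum model of acetonitrile at B3LYP-D3(BJ)/def2-SVP, in electronic energy, moves the barrier, counted from the reactant at its lowest located minimum, by 0.1 kcal/mol, which counts as about the same.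

That leaves where the step leads. The path ends with a -8.7 kcal/mol reaction energy in electronic energy between the minima at the two ends of the path at B3LYP-D3(BJ)/def2-SVP in the gas phase. It also shows a -11.0 kcal/mol reaction energy in electronic energy between the minima at the two ends of the path at ωB97M-V/def2-TZVP//B3LYP-D3(BJ)/def2-SVP in the gas phase. The step has a -11.2 kcal/mol reaction energy in electronic energy between the separate, relaxed molecules of the two sides at ωB97M-V/def2-TZVP//B3LYP-D3(BJ)/def2-SVP in the gas phase. The blind forecast of -14.0 kcal/mol for the reaction energy in electronic energy between the separate, relaxed molecules of the two sides at ωB97M-V/def2-TZVP//B3LYP-D3(BJ)/def2-SVP in the gas phase lies 2.8 kcal/mol under the calculated value.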